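Look first at what sits on the reacting atoms in `C=C/[CH:5]=[N+:7](/C)[O-:6].C[C:9]#[C:2]c1ccccn1>>C=C[C@H:5]1[N:7](C)[O:6][C:9](C)=[C:2]1c1ccccn1`. On the left, C5 carries a vinyl group and is double-bonded to N7, and N7 bears a methyl group and O6. In the other partner, C2 and C9 are the two ends of a triple bond: C2 carries the pyridyl ring and C9 a methyl group. What must happen? C5-C2 forms and O6-C9 forms, so a ring of five atoms closes, and C5-N7 drops to a single bond while C2-C9 drops to a double bond.

The step drawn here, read from left to right, is a 1,3-dipolar cycloaddition of a nitrone to an alkyne.

What might you expect from these structures alone? The forecaster reasoned that the vinyl conjugation would lower the reactivity of the nitrone. It thought that substituents on both alkyne ends would raise the barrier. It argued that the pyridyl ring should keep the transition state accessible. A barrier above that of an activated alkyne and below that of an unactivated alkene partner was expected. For the energy of the whole step, the forecaster reasoned that two pi bonds would be traded for two new sigma bonds. It expected the lost vinyl conjugation and the new ring to pay some of that back.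

How high is the climb, then? Energies are given in electronic energy at ωB97M-V/def2-TZVP//B3LYP-D3(BJ)/def2-SVP in the gas phase and a barrier is counted from the separated molecules, unless something else is named. The calculation finds a barrier that comes to 11.1 kcal/mol above the separated molecules, in electronic energy at ωB97M-V/def2-TZVP//B3LYP-D3(BJ)/def2-SVP in the gas phase. The blind forecast of 15.5 kcal/mol for the barrier in electronic energy above the separated molecules at ωB97M-V/def2-TZVP//B3LYP-D3(BJ)/def2-SVP in the gas phase was 4.4 kcal/mol too high.

Now change the kind of energy, one step at a time. Next comes a barrier that comes to 12.0 kcal/mol above the separated molecules, in electronic energy with zero-point energy at ωB97M-V/def2-TZVP//B3LYP-D3(BJ)/def2-SVP in the gas phase. What about enthalpy? You arrive at a barrier that comes to 11.5 kcal/mol above the separated molecules, in enthalpy at ωB97M-V/def2-TZVP//B3LYP-D3(BJ)/def2-SVP in the gas phase. Free energy brings a barrier that comes to 25.8 kcal/mol above the separated molecules, in free energy (harmonic, 1 atm) at ωB97M-V/def2-TZVP//B3LYP-D3(BJ)/def2-SVP in the gas phase. With the low modes treated, you have a barrier that comes to 26.3 kcal/mol above the separated molecules, in free energy (low modes after Grimme, 1 atm) at ωB97M-V/def2-TZVP//B3LYP-D3(BJ)/def2-SVP in the gas phase.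

The standard state of a free energy is the reference concentration at which every species is counted, conventionally the molar concentration. On that footing you meet a barrier that comes to 23.9 kcal/mol above the separated molecules, in free energy (harmonic, 1 M) at ωB97M-V/def2-TZVP//B3LYP-D3(BJ)/def2-SVP in the gas phase. The low modes treated once again give a barrier that comes to 24.4 kcal/mol above the separated molecules, in free energy (low modes after Grimme, 1 M) at ωB97M-V/def2-TZVP//B3LYP-D3(BJ)/def2-SVP in the gas phase.

Where does the count start? The two partners also form a complex, and you can start there. From that minimum the calculation gives a barrier that comes to 20.0 kcal/mol above the complex of the two partners, in electronic energy at ωB97M-V/def2-TZVP//B3LYP-D3(BJ)/def2-SVP in the gas phase. The same start in free energy gives a barrier that comes to 23.4 kcal/mol above the complex of the two partners, in free energy (harmonic, 1 atm) at ωB97M-V/def2-TZVP//B3LYP-D3(BJ)/def2-SVP in the gas phase.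

And where does the step lead? The path has a -39.8 kcal/mol reaction energy between the minima at the two ends of the path, in electronic energy at ωB97M-V/def2-TZVP//B3LYP-D3(BJ)/def2-SVP in the gas phase. It also has a -34.0 kcal/mol reaction energy between the minima at the two ends of the path, in electronic energy at B3LYP-D3(BJ)/def2-SVP in the gas phase. The two sides have a -49.2 kcal/mol reaction energy between the separate, relaxed molecules of the two sides, in electronic energy at ωB97M-V/def2-TZVP//B3LYP-D3(BJ)/def2-SVP in the gas phase. The blind forecast of -31.0 kcal/mol for the reaction energy in electronic energy between the separate, relaxed molecules of the two sides at ωB97M-V/def2-TZVP//B3LYP-D3(BJ)/def2-SVP in the gas phase was 18.2 kcal/mol too high.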